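Start with what is drawn. In `c1ccc([N-:7][N+:9]#[CH:1])cc1` the phenyl group is on N7, which has the formal minus charge. N9 stands in the middle of the chain with the formal plus charge, and C1 at the far end carries only a hydrogen. The partner is `C[C:3]#[C:8]Br`: a methyl group on C3, a bromine on C8, and a triple bond between those two carbons. Each partner has two different ends, so there are two ways to join them.

The one way is `c1ccc([N-:7][N+:9]#[CH:1])cc1.C[C:3]#[C:8]Br>>C[c:3]1[n:7](-c2ccccc2)[n:9][cH:1][c:8]1Br`. Here C1-C8 forms and N7-C3 forms. The ring that closes is `C[c:3]1[c:8](Br)[cH:1][n:9][n:7]1-c1ccccc1`, with the methyl-bearing carbon bonded to N7 and the bromine-bearing carbon bonded to C1. The other way is `c1ccc([N-:7][N+:9]#[CH:1])cc1.C[C:3]#[C:8]Br>>C[c:3]1[cH:1][n:9][n:7](-c2ccccc2)[c:8]1Br`. Here C1-C3 forms and N7-C8 forms. That closes `C[c:3]1[cH:1][n:9][n:7](-c2ccccc2)[c:8]1Br`, where the bromine-bearing carbon is bonded to N7. Two bonds form on each route, and both products have a ring of five atoms. Names for my notes: the bromo-bearing carbon at carbon path is the one with C1-C8, and the bromo-bearing carbon at nitrogen path is the one with N7-C8.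

What would one expect from the structures alone? The forecaster reasoned that C1 would be the nucleophilic end of the dipole. It thought that the phenyl-bearing N7 would be the less reactive end. The forecaster expected that bromine, as a weak lone-pair donor, would put the largest coefficient of the empty orbital on C8. C1 should then attack C8, with N7 closing onto C3. The forecaster reasoned that the phenyl on N7 would do better beside the methyl-bearing C3 than against the bromine on C8. The forecaster judged that both effects would be mild. The forecaster expected that the bromo-bearing carbon at carbon path would have the lower barrier, and it guessed a definite size for the gap.

Unless something else is named, an energy here is an electronic energy at ωB97M-V/def2-TZVP on geometries from B3LYP-D3(BJ)/def2-SVP in the gas phase and a barrier is counted from the separated molecules. The order of the barriers: the blind forecast that the bromo-bearing carbon at carbon path would have the lower barrier holds: the barrier in electronic energy above the separated molecules at ωB97M-V/def2-TZVP//B3LYP-D3(BJ)/def2-SVP in the gas phase on the bromo-bearing carbon at nitrogen path, 10.9 kcal/mol, is higher than that on the bromo-bearing carbon at carbon path, 9.2 kcal/mol. The blind forecast of 2.0 kcal/mol for the gap by which the bromo-bearing carbon at carbon path would lie below the other, both barriers taken in electronic energy above the separated molecules at ωB97M-V/def2-TZVP//B3LYP-D3(BJ)/def2-SVP in the gas phase, came out 0.3 kcal/mol too large, which counts as a hit.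

Now the saddle points, one pairing at a time. In both, the reacting atoms form a ring of five atoms. For the talk of bonds and atoms that comes next, the charges are IAO charges and the bond orders are of Wiberg's kind, in the IAO basis, at B3LYP-D3(BJ)/def2-SVP. Take the C1-C8 pairing: the optimised structure has lengths of 2.28 Å for C1-C8 and 2.65 Å for N7-C3 at the transition state of the bromo-bearing carbon at carbon path. The rival pairing shows lengths of 2.32 Å for C1-C3 and 2.53 Å for N7-C8 at the transition state of the bromo-bearing carbon at nitrogen path. C1-C3 and N7-C8 are about equally far along at the transition state of the bromo-bearing carbon at nitrogen path. On the position along the path, the transition state is early in both paths.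

Setting the energies side by side, the barrier in electronic energy above the separated molecules at ωB97M-V/def2-TZVP//B3LYP-D3(BJ)/def2-SVP in the gas phase of the bromo-bearing carbon at carbon path lies 1.7 kcal/mol below that of the bromo-bearing carbon at nitrogen path. The bromo-bearing carbon at carbon path is favoured over the bromo-bearing carbon at nitrogen path, of the paths computed.

Where do the two transition states differ in charge? At the carbon end of the chain, the charge on C1 at the transition state of the bromo-bearing carbon at nitrogen path, -0.14 e, is more negative than that at the transition state of the bromo-bearing carbon at carbon path, -0.11 e. At the phenyl-bearing nitrogen, the charge on N7 at the transition state of the bromo-bearing carbon at carbon path, -0.21 e, is more negative than that at the transition state of the bromo-bearing carbon at nitrogen path, -0.18 e. For the two carbons of the old triple bond, the calculation has -0.22 e on C8 at the transition state of the bromo-bearing carbon at carbon path beside -0.02 e on C3. The matching pair is -0.21 e on C8 at the transition state of the bromo-bearing carbon at nitrogen path beside -0.05 e on C3.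

Now the two rings at the end of the paths. The reaction energy in electronic energy between the separate, relaxed molecules of the two sides at ωB97M-V/def2-TZVP//B3LYP-D3(BJ)/def2-SVP in the gas phase on the bromo-bearing carbon at nitrogen path, -110.0 kcal/mol, is higher than that on the bromo-bearing carbon at carbon path, -113.1 kcal/mol. Finally, the barrier in electronic energy above the separated molecules at B3LYP-D3(BJ)/def2-SVP in the gas phase on the bromo-bearing carbon at carbon path, 5.7 kcal/mol, is lower than that on the bromo-bearing carbon at nitrogen path, 7.3 kcal/mol.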